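`CO/[CH:7]=[CH:4]/[CH:9]=[CH2:1].C=C[CH:5]=[O:3]>>C=C[C@@H:5]1[CH2:1][CH:9]=[CH:4][C@H:7](OC)[O:3]1`

`C/[CH:7]=[CH:4]/[CH:9]=[CH2:1].C=C[CH:5]=[O:3]>>C=C[C@@H:5]1[CH2:1][CH:9]=[CH:4][C@H:7](C)[O:3]1`

As drawn, from left to right, either reaction is a hetero-Diels-Alder reaction of a diene with a heterodienophile.

Same in both: the heterodienophile, an aldehyde whose carbonyl carbon C5 carries a vinyl group, with O3 as the carbonyl oxygen. Same too: the diene skeleton, with double bonds C1-C9 and C4-C7 joined through the single bond C9-C4, and C1 as an unsubstituted methylene end. Two bonds form in each reaction: C1-C5 joins that methylene end to the carbonyl carbon, and C7-O3 joins the other diene end to the carbonyl oxygen. No bond breaks outright. C1-C9, C4-C7 and C5-O3 each drop to a single bond, and C9-C4 rises to a double bond. The vinyl group on C5 stays untouched as drawn.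

The one change sits on C7: the methoxy member has a methoxy group there, attached through its oxygen, and the methyl member has a methyl group. Either way, the varied group stands directly on an atom that gains a bond. Each product is a six-membered ring of O3, C5, C1, C9, C4 and C7, with C9-C4 as its ring double bond and the vinyl group on C5. In the methoxy member's product, C7 carries two oxygens, O3 and the methoxy oxygen; in the methyl member's product, it carries O3 and the methyl group.

Each structure is the one optimised at B3LYP-D3(BJ)/def2-SVP, whatever the level of its energy; a gap is called only where it is larger than 1.0 kcal/mol; the numbers compared are electronic energies in the gas phase; the two barriers have the same kind of zero: the separated molecules.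

At M06-2X/def2-TZVP the barrier is 21.2 kcal/mol for the methoxy member and 24.4 kcal/mol for the methyl member; between the two lies a gap of 3.2 kcal/mol, the methoxy member being the lower.

At ωB97M-V/def2-TZVP, the methoxy member has a barrier of 20.8 kcal/mol and the methyl member one of 24.6 kcal/mol; the methoxy member's is the lower by 3.8 kcal/mol.

Between M06-2X/def2-TZVP and ωB97M-V/def2-TZVP the two barriers move by -0.4 kcal/mol (the methoxy member) and +0.2 kcal/mol (the methyl member); the gap between the two, counted as the methyl member's barrier less the methoxy member's, changes from +3.2 kcal/mol to +3.8 kcal/mol, by 0.6 kcal/mol.

With 527 pairs of 530 reactions of this class counted, by size, the median move is 0.5 kcal/mol for a barrier and 0.2 kcal/mol for a gap, and eight gaps of ten move by 0.4 kcal/mol or less; 379 of the pairs have a gap that is called at M06-2X/def2-TZVP: at ωB97M-V/def2-TZVP the order is kept in 361 of these, turned round in none and too close to call in 18; the count takes in this pair too.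

As for a further pair of this class, the gap at M06-2X/def2-TZVP carries over to ωB97M-V/def2-TZVP as it is, within 0.4 kcal/mol in eight cases of ten; a barrier by itself moves by 0.5 kcal/mol in the median, at least twice as far as a gap (0.2 kcal/mol); these numbers leave aside how near either level comes to the truth.

For this pair the gap's move is 0.6 kcal/mol: beyond the 0.4 kcal/mol that covers eight cases of ten; and the order stands: the lower barrier is the methoxy member's at M06-2X/def2-TZVP and at ωB97M-V/def2-TZVP.

How often such an estimate holds was counted on some computed cases of the class; for further cases it may hold less often.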